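`Fc1cccc([NH2+:6][BH3-:4])c1.C1CC1[N:3]=[CH2:9]`

N6 carries an aryl ring with a fluorine meta to it, along with H6 and a second hydrogen, and it is bonded to B4, which holds H4 and two further hydrogens. The drawing puts a formal plus charge on N6 and a formal minus charge on B4. In the other molecule, N3 bears a cyclopropyl group and is doubly bonded to C9, a methylene end. The step as drawn is `Fc1cccc([NH2+:6][BH3-:4])c1.C1CC1[N:3]=[CH2:9]>>Fc1cccc([NH:6][BH2:4])c1.C1CC1[NH:3][CH3:9]`.

As drawn, from left to right, this step is a transfer of two hydrogens from an amine borane to an imine.

Which bonds change? Reading the two sides, H6-N6 and B4-H4 break, while H6-N3 and H4-C9 form. C9-N3 drops to a single bond.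

Where does the geometry come from? The saddle point and the minima on both sides were optimised at B3LYP-D3(BJ)/def2-SVP, and every other level in this text is a single point on those structures. Here the level is B3LYP-D3(BJ)/def2-SVP in the gas phase, energies are told in electronic energy and a barrier is measured from the separated molecules, save where something else is named. Two questions stay open: how far does the barrier of this one saddle point differ from level to level, and what energy separates the two sides at each level?

What does leaving the geometry's own level do to the barrier? The shifts come first, one functional after another and one basis set after another. The first single point swaps the basis set and omits the dispersion term: from B3LYP-D3(BJ)/def2-SVP to B3LYP/6-31G(d)//B3LYP-D3(BJ)/def2-SVP the barrier, counted from the separated molecules, rises by 11.3 kcal/mol; both barriers are in electronic energy in the gas phase. For the dispersion term on its own, at B3LYP-D3(BJ)/def2-SVP, in electronic energy, the D3(BJ) dispersion term lowers the barrier, counted from the separated molecules, by 8.9 kcal/mol. A change of basis set alone is the next case: from B3LYP-D3(BJ)/def2-SVP to B3LYP-D3(BJ)/def2-TZVP//B3LYP-D3(BJ)/def2-SVP the barrier, counted from the separated molecules, rises by 4.8 kcal/mol; both barriers are in electronic energy in the gas phase. Two further levels remain, each with a functional of its own. For the first of them, from B3LYP-D3(BJ)/def2-SVP to ωB97M-V/def2-TZVP//B3LYP-D3(BJ)/def2-SVP the barrier, counted from the separated molecules, rises by 8.0 kcal/mol; both barriers are in electronic energy in the gas phase. For the second, from B3LYP-D3(BJ)/def2-SVP to ωB97X-D/def2-SVP//B3LYP-D3(BJ)/def2-SVP the barrier, counted from the separated molecules, rises by 2.0 kcal/mol; both barriers are in electronic energy in the gas phase.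

With the shifts told, how high does the barrier stand at each level? Keeping the structures of the saddle point and of the minima on both sides as B3LYP-D3(BJ)/def2-SVP gave them, the barrier in electronic energy above the separated molecules in the gas phase is 2.1 kcal/mol at B3LYP-D3(BJ)/def2-SVP, 13.4 kcal/mol at B3LYP/6-31G(d), 11.0 kcal/mol at B3LYP/def2-SVP, 6.9 kcal/mol at B3LYP-D3(BJ)/def2-TZVP, 10.1 kcal/mol at ωB97M-V/def2-TZVP and 4.1 kcal/mol at ωB97X-D/def2-SVP.

What energy, then, separates reactants from products? The geometry's own level yields a reaction energy of -35.0 kcal/mol between the separate, relaxed molecules of the two sides, in electronic energy at B3LYP-D3(BJ)/def2-SVP in the gas phase. The first single point has a reaction energy of -34.1 kcal/mol between the separate, relaxed molecules of the two sides, in electronic energy at B3LYP/6-31G(d)//B3LYP-D3(BJ)/def2-SVP in the gas phase. Removing the dispersion term from the geometry's own level leaves a reaction energy of -35.7 kcal/mol between the separate, relaxed molecules of the two sides, in electronic energy at B3LYP/def2-SVP//B3LYP-D3(BJ)/def2-SVP in the gas phase. The change of basis set alone brings a reaction energy of -33.1 kcal/mol between the separate, relaxed molecules of the two sides, in electronic energy at B3LYP-D3(BJ)/def2-TZVP//B3LYP-D3(BJ)/def2-SVP in the gas phase. The first of the two further levels has a reaction energy of -33.9 kcal/mol between the separate, relaxed molecules of the two sides, in electronic energy at ωB97M-V/def2-TZVP//B3LYP-D3(BJ)/def2-SVP in the gas phase. The second has a reaction energy of -37.4 kcal/mol between the separate, relaxed molecules of the two sides, in electronic energy at ωB97X-D/def2-SVP//B3LYP-D3(BJ)/def2-SVP in the gas phase.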